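`C[B:9](C)[C@H:5]1[CH:6]=[CH:7][CH:3]=[C:2]1c1ccc(C#N)cc1`

One position varies: the group on C2. Eleven groups are tried there: 4-cyanophenyl, trifluoromethyl, 3-chlorophenyl, isopropyl, pentafluorophenyl, methoxymethyl, cyclopropyl, 4-pyridyl, 4-fluorophenyl, fluoro and dimethoxymethyl. Everything else stays fixed. I take one member as my drawing: `C[B:9](C)[C@H:5]1[CH:6]=[CH:7][CH:3]=[C:2]1c1ccc(C#N)cc1>>C[B:9](C)[C@@H:6]1[CH:5]=[C:2](c2ccc(C#N)cc2)[CH:3]=[CH:7]1`.

I read the common part. The ring has five atoms and two double bonds. B9 carries two methyl groups and sits on C5, a ring carbon that also bears one hydrogen. C5 is bonded to C2 and to C6. What must change? B9-C6 forms. B9-C5 breaks. So boron moves one ring atom along, from C5 to C6, in one step. The double bonds move as well. C5-C2 rises to a double bond. C7-C3 rises to a double bond. C6-C7 drops to a single bond. C3-C2 drops to a single bond.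

Now I place the varied group. C2 is bonded directly to C5, the carbon that gives up B9. From C6, the carbon that takes up B9, C2 stands two ring bonds away through C5. The group itself stays on C2 throughout.

I sort the groups by what touches C2. Five are six-membered rings bound through a ring carbon: 4-cyanophenyl, 3-chlorophenyl, 4-fluorophenyl, pentafluorophenyl and 4-pyridyl, as in `C[B:9](C)[C@H:5]1[CH:6]=[CH:7][CH:3]=[C:2]1c1c(F)c(F)c(F)c(F)c1F`. In 4-pyridyl a ring nitrogen stands para to the bond to C2. Another five are bound through a carbon with four single bonds: trifluoromethyl, isopropyl, cyclopropyl, methoxymethyl and dimethoxymethyl, as in `COC(OC)[C:2]1=[CH:3][CH:7]=[CH:6][C@@H:5]1[B:9](C)C`. One stands alone: fluoro, `C[B:9](C)[C@H:5]1[CH:6]=[CH:7][CH:3]=[C:2]1F`, with a fluorine atom directly on C2.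

That leaves my questions. How high is the barrier for each group? What changes from member to member along with it? Before any number, one convention: energies are given in electronic energy at ωB97M-V/def2-TZVP//B3LYP-D3(BJ)/def2-SVP in the gas phase, unless something else is named, and a barrier is counted from the reactant at its lowest located minimum.

I begin with a cyano-bearing ring and a carbon with three fluorines: the barrier in electronic energy above the reactant at its lowest located minimum at ωB97M-V/def2-TZVP//B3LYP-D3(BJ)/def2-SVP in the gas phase for the trifluoromethyl member, 5.5 kcal/mol, is higher than that for the 4-cyanophenyl member, 4.1 kcal/mol. Next I pair a saturated three-membered ring with a ring that contains nitrogen: the barrier in electronic energy above the reactant at its lowest located minimum at ωB97M-V/def2-TZVP//B3LYP-D3(BJ)/def2-SVP in the gas phase for the cyclopropyl member, 3.0 kcal/mol, is lower than that for the 4-pyridyl member, 4.2 kcal/mol. Now a chlorine-bearing ring and the branched group: the barrier in electronic energy above the reactant at its lowest located minimum at ωB97M-V/def2-TZVP//B3LYP-D3(BJ)/def2-SVP in the gas phase for the 3-chlorophenyl member, 4.0 kcal/mol, and that for the isopropyl member, 3.1 kcal/mol, are about the same. Then five ring fluorines meet a single ether oxygen: the barrier in electronic energy above the reactant at its lowest located minimum at ωB97M-V/def2-TZVP//B3LYP-D3(BJ)/def2-SVP in the gas phase for the pentafluorophenyl member, 4.9 kcal/mol, and that for the methoxymethyl member, 5.2 kcal/mol, are about the same. A ring with one fluorine goes beside the fluorine bound straight to the five-membered ring: the barrier in electronic energy above the reactant at its lowest located minimum at ωB97M-V/def2-TZVP//B3LYP-D3(BJ)/def2-SVP in the gas phase for the 4-fluorophenyl member, 3.6 kcal/mol, and that for the fluoro member, 3.1 kcal/mol, are about the same. The carbon with two ether oxygens is still open, and for it the calculation has a barrier of 5.1 kcal/mol in electronic energy above the reactant at its lowest located minimum at ωB97M-V/def2-TZVP//B3LYP-D3(BJ)/def2-SVP in the gas phase for the dimethoxymethyl member. The spread I write down as a range of 2.5 kcal/mol between the lowest and the highest value of the barrier in electronic energy above the reactant at its lowest located minimum at ωB97M-V/def2-TZVP//B3LYP-D3(BJ)/def2-SVP in the gas phase in the series.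

I look at the saddle point next, and I need a definition for that: by bond order is meant the Wiberg bond order in the IAO basis, at B3LYP-D3(BJ)/def2-SVP. Where along the path does the saddle point lie? The transition state is central in all eleven members. How far have the two boron bonds come? I take the lone fluorine atom, then the ring with five fluorines. B9-C6 has covered 55% of the way to its product bond order at the transition state of the fluoro member, and B9-C5 has covered 43% of the way to its product bond order. The optimised structure there has a B9-C6 distance of 1.79 Å. B9-C6 has covered 62% of the way to its product bond order at the transition state of the pentafluorophenyl member, and B9-C5 has covered 55% of the way to its product bond order. Its geometry shows a B9-C6 distance of 1.77 Å.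

Now the two ends of the reaction, reactant and product, group by group. Among the six-membered rings on C2, the cyano-bearing one gives a reaction energy of 1.7 kcal/mol in electronic energy between the separate, relaxed molecules of the two sides at ωB97M-V/def2-TZVP//B3LYP-D3(BJ)/def2-SVP in the gas phase for the 4-cyanophenyl member. The ring with nitrogen shows a reaction energy of 1.8 kcal/mol in electronic energy between the separate, relaxed molecules of the two sides at ωB97M-V/def2-TZVP//B3LYP-D3(BJ)/def2-SVP in the gas phase for the 4-pyridyl member. A chlorine on the ring brings a reaction energy of 1.7 kcal/mol in electronic energy between the separate, relaxed molecules of the two sides at ωB97M-V/def2-TZVP//B3LYP-D3(BJ)/def2-SVP in the gas phase for the 3-chlorophenyl member. One ring fluorine brings a reaction energy of 1.4 kcal/mol in electronic energy between the separate, relaxed molecules of the two sides at ωB97M-V/def2-TZVP//B3LYP-D3(BJ)/def2-SVP in the gas phase for the 4-fluorophenyl member. Five ring fluorines bring a reaction energy of 2.2 kcal/mol in electronic energy between the separate, relaxed molecules of the two sides at ωB97M-V/def2-TZVP//B3LYP-D3(BJ)/def2-SVP in the gas phase for the pentafluorophenyl member.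

Then I go through the groups bound by a saturated carbon. Three fluorines on that carbon give a reaction energy of 1.2 kcal/mol in electronic energy between the separate, relaxed molecules of the two sides at ωB97M-V/def2-TZVP//B3LYP-D3(BJ)/def2-SVP in the gas phase for the trifluoromethyl member. One ether oxygen gives a reaction energy of 2.2 kcal/mol in electronic energy between the separate, relaxed molecules of the two sides at ωB97M-V/def2-TZVP//B3LYP-D3(BJ)/def2-SVP in the gas phase for the methoxymethyl member. Two ether oxygens give a reaction energy of 2.6 kcal/mol in electronic energy between the separate, relaxed molecules of the two sides at ωB97M-V/def2-TZVP//B3LYP-D3(BJ)/def2-SVP in the gas phase for the dimethoxymethyl member. The branched carbon has a reaction energy of -0.1 kcal/mol in electronic energy between the separate, relaxed molecules of the two sides at ωB97M-V/def2-TZVP//B3LYP-D3(BJ)/def2-SVP in the gas phase for the isopropyl member. The three-membered ring has a reaction energy of 0.7 kcal/mol in electronic energy between the separate, relaxed molecules of the two sides at ωB97M-V/def2-TZVP//B3LYP-D3(BJ)/def2-SVP in the gas phase for the cyclopropyl member. The fluorine bound straight to the five-membered ring gives a reaction energy of -0.1 kcal/mol in electronic energy between the separate, relaxed molecules of the two sides at ωB97M-V/def2-TZVP//B3LYP-D3(BJ)/def2-SVP in the gas phase for the fluoro member.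

Does the reaction energy go along with the barrier here?

Among the eleven members, in every pair that differs in both, the lower barrier in electronic energy above the reactant at its lowest located minimum at ωB97M-V/def2-TZVP//B3LYP-D3(BJ)/def2-SVP in the gas phase goes with the lower reaction energy between the separate, relaxed molecules of the two sides; in eleven further pairs the barrier differs though the reaction energy does not.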